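`O=[N+]([O-])c1ccc(C[C:4]#[CH:8])cc1.C[S:5][OH:1]`

The bonds to be made are C4-H1 and C8-S5, and the bond to be broken is O1-H1, in the reaction `O=[N+]([O-])c1ccc(C[C:4]#[CH:8])cc1.C[S:5][OH:1]>>C[S@@:5](/[CH:8]=[CH:4]/Cc1ccc([N+](=O)[O-])cc1)=[O:1]`. As drawn, from left to right, this step is a syn addition of a sulfenic acid to an alkyne over five centres, giving the vinyl sulfoxide. In the alkyne, a triple bond joins C4 and C8. C8 is the terminal carbon and bears one hydrogen. C4 bears a methylene group, and this methylene links the alkyne to a benzene ring with a nitro group at the para position. The sulfenic acid is a small molecule in which S5 carries a methyl group and O1, and O1 carries H1. On the product side, H1 has left O1 and passes to C4, which has no hydrogen in the alkyne and bears the former H1 in the vinyl sulfoxide. S5 is attached to C8, the terminal carbon, and the new C8-S5 bond gives S5 three substituents: the methyl group, O1 and C8. O1 has lost its hydrogen and is bonded to S5 alone, and the sulfur-oxygen bond, drawn single in the acid, is drawn double in the product. S5 is drawn as a stereocentre with a defined configuration. C4 and C8 are joined by a double bond in the product. Each of these two carbons bears one hydrogen and one further group: S5 on C8, the methylene on C4. Across this double bond, S5 and the methylene stand on opposite sides, and S5 and H1 stand on the same side. Both levels are run on one set of geometries, from B3LYP-D3(BJ)/def2-SVP; by reaction energy is meant the difference between the separate, relaxed molecules of the two sides; electronic energies in the gas phase are used throughout. The reaction energy of this step is -26.5 kcal/mol at B3LYP-D3(BJ)/def2-SVP, -33.2 kcal/mol at B3LYP-D3(BJ)/def2-TZVP; that is a shift of -6.7 kcal/mol. In this class, with 289 steps counted, the median shift is -5.9 kcal/mol, with eight of ten between -6.6 kcal/mol and -4.5 kcal/mol; this step, one of those counted, lies under that span. As to a further step of the class, take 5.9 kcal/mol off the value at B3LYP-D3(BJ)/def2-SVP, and the result estimates that step's reaction energy at B3LYP-D3(BJ)/def2-TZVP, with a margin of 1.4 kcal/mol, as far as that span reaches from the median; the margin is on the shift between the two levels alone, not on how accurate either level is. Worked on this step, -26.5 kcal/mol less 5.9 kcal/mol makes -32.4 kcal/mol; the calculation at B3LYP-D3(BJ)/def2-TZVP has -33.2 kcal/mol, a gap of 0.8 kcal/mol, inside the margin; since the margin is the span's longer side, a step beyond the end nearer the median can still lie inside it.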